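`Cc1ccc(Sc2nc3ccccc3cc2[CH:6]=[O:7])cc1.[MnH:4]<-1<-2(<-[C-]#[O+])(<-[NH:5](CC[P:1]1(C)C)CC[P:3]2(C)C)<-[C-]#[O+]`

Next to Mn4 we see H4, N5 and the phosphorus atoms P1 and P3; here is that manganese complex with its partner, a quinoline aldehyde carrying a tolylthio group, in the step we follow on the whiteboard: `Cc1ccc(Sc2nc3ccccc3cc2[CH:6]=[O:7])cc1.[MnH:4]<-1<-2(<-[C-]#[O+])(<-[NH:5](CC[P:1]1(C)C)CC[P:3]2(C)C)<-[C-]#[O+]>>Cc1ccc(Sc2nc3ccccc3cc2[CH2:6][O-:7])cc1.[Mn+:4]<-1<-2(<-[C-]#[O+])(<-[P:3](C)(CC[NH:5]1CC[P:1]2(C)C)C)<-[C-]#[O+]`

The step is the shift of a hydride from a pincer complex of manganese to a carbonyl group, as far as the ion pair. In the starting complex Mn4 bears two carbon monoxide ligands and an amine pincer with two dimethylphosphino arms. The neural network potential OrbMol v2 yielded the geometries and energies. In the drawing an arrow marks a bond for which the ligand gives both electrons. The pincer ties N5 to P1 and to P3 through ethylene bridges, and each bridge closes a chelate ring at Mn4. On the partner, the aldehyde group C6-O7 hangs on the quinoline ring, next to the ring carbon that holds the sulfur bridge to the tolyl group. In the drawing C6-H4 forms while Mn4-H4 breaks. Beside the moving H4 we keep an eye on H5, which sits on N5, and on O7, which sits on C6.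

We put our open questions on the board. Do the partners stand apart at the outset? Which spin state do we assign? How far along is the transfer at the top? Does H4 leave the metal entirely at the finish, and where does H5 end up?

The two drawn molecules form a single complex at the start. All three points were treated with paired spins, as a singlet. We begin the saddle geometry with the moving hydrogen. Mn4-H4 is 1.68 Å at the top, and C6-H4 measures 1.64 Å at the top. Now we look at the aldehyde side. At the top O7···H5 comes to 2.10 Å, and at the top N5-H5 stands at 1.02 Å. At the top O7-C6 stands at 1.24 Å. Then we check the pincer. At the top Mn4-N5 measures 2.14 Å, and Mn4-P1 comes to 2.26 Å at the top. Mn4-P3 measures 2.24 Å at the top. We turn to the finish. Though it is not drawn, at the end H4 is still held by Mn4 as well. At the end H5 is still on N5 and holds O7, and the two ions lie together as a pair. No bond lengths are given for the start and the end, as too few were checked.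

Last come the energies. OrbMol v2 imitates ωB97M-V/def2-TZVPD; a small network trained at that level on similar steps corrected its electronic energies. Zero-point energy is not part of the electronic energies, and a hydrogen moves in this step. Gas-phase electronic energy is meant, measured from the starting minimum. We write down a climb of 5.0 kcal/mol to the saddle point. Just one starting arrangement and conformer of the partners was followed. Counted from the start, the final form is 1.8 kcal/mol higher.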